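Before any energy, what can the drawn structures tell? In the diene `C1CC1/[CH:7]=[CH:5]/[CH:6]=[CH2:9]` the cyclopropyl group sits on C7, and the far end, C9, is a bare methylene end. The aldehyde `FC(F)[CH:8]=[O:4]` has a difluoromethyl group on C8, and O4 carries no group at all.

Which bonds must form? That depends on how the ends pair up. The ortho pairing joins C7 to C8 and C9 to O4, as in `C1CC1/[CH:7]=[CH:5]/[CH:6]=[CH2:9].FC(F)[CH:8]=[O:4]>>FC(F)[C@@H:8]1[C@H:7](C2CC2)[CH:5]=[CH:6][CH2:9][O:4]1`. The meta pairing joins C9 to C8 and C7 to O4, as in `C1CC1/[CH:7]=[CH:5]/[CH:6]=[CH2:9].FC(F)[CH:8]=[O:4]>>FC(F)[C@@H:8]1[CH2:9][CH:6]=[CH:5][C@@H:7](C2CC2)[O:4]1`. Each pairing comes as an endo path and an exo path with the same bonds, which gives four paths. In every case C8-O4 drops to a single bond, C7-C5 drops to a single bond, C6-C9 drops to a single bond, and C5-C6 rises to a double bond.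

What might one foresee from this alone? The forecaster reasoned that the cyclopropyl group would enrich C9 as a weak donor. It reasoned that the fluorines would deplete C8 further and leave O4 as the nucleophilic end. The forecaster argued that pairing C9 with C8 and C7 with O4 would match these polarities, and that the meta paths should lie clearly below the ortho paths. The forecaster reasoned that the ortho pairing would force C8 and its difluoromethyl group onto the substituted carbon C7. The forecaster judged that the difluoromethyl group would offer the diene no conjugating orbital, so exo should be somewhat favoured in both pairings. The forecaster expected that endo ortho would also bring the difluoromethyl group close to the cyclopropyl group. The forecaster expected that the barriers would rise from exo meta through endo meta and exo ortho to endo ortho.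

Now the barriers. Unless something else is named, barriers are counted from the separated molecules and given in electronic energy, in the gas phase, at ωB97M-V/def2-TZVP//B3LYP-D3(BJ)/def2-SVP. The blind forecast that the barriers would rise in the order the exo meta path, the endo meta path, the exo ortho path and the endo ortho path does not hold: in rising order of the barrier in electronic energy above the separated molecules at ωB97M-V/def2-TZVP//B3LYP-D3(BJ)/def2-SVP in the gas phase: the endo meta path, 14.9 kcal/mol, and the exo meta path, 15.2 kcal/mol, about the same; the endo ortho path, 20.8 kcal/mol; the exo ortho path, 22.7 kcal/mol.

What do the saddle points look like? At each one the reacting atoms form a ring of six atoms. The next thing to know is how far the forming bonds have come. Bond orders are Wiberg bond orders in the IAO basis, at B3LYP-D3(BJ)/def2-SVP.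

Start with the ortho pairing. The calculation finds C7-C8 at 2.06 Å and C9-O4 at 2.03 Å at the transition state of the endo ortho path, with a synchronicity of 0.89 at the transition state of the endo ortho path. The other ortho structure has C7-C8 at 2.13 Å and C9-O4 at 2.01 Å at the transition state of the exo ortho path, with a synchronicity of 0.94 at the transition state of the exo ortho path. How far along are they? The two forming bonds have made 41% of their change in bond order on average at the transition state of the endo ortho path, and the two forming bonds have made 40% of their change in bond order on average at the transition state of the exo ortho path. The transition state of the endo ortho path is central, and the transition state of the exo ortho path is central.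

The meta pairing needs the same questions. The optimised structure has C9-C8 at 1.99 Å and C7-O4 at 2.19 Å at the transition state of the exo meta path, with a synchronicity of 0.70 at the transition state of the exo meta path. Its partner has C9-C8 at 1.94 Å and C7-O4 at 2.25 Å at the transition state of the endo meta path, with a synchronicity of 0.65 at the transition state of the endo meta path. At the transition state of the exo meta path, C9-C8 is further along than C7-O4, and C9-C8 is further along than C7-O4 at the transition state of the endo meta path. The two forming bonds have made 38% of their change in bond order on average at the transition state of the exo meta path, and the two forming bonds have made 38% of their change in bond order on average at the transition state of the endo meta path. The transition state of the exo meta path is early, and the transition state of the endo meta path is early.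

How wide is the gap inside the meta pair? The barrier in electronic energy above the separated molecules at ωB97M-V/def2-TZVP//B3LYP-D3(BJ)/def2-SVP in the gas phase of the endo meta path and that of the exo meta path lie 0.3 kcal/mol apart, which counts as about the same. The endo meta path and the exo meta path lie too close to name a winner.

And the ortho barriers, measured from the endo meta one? The barrier in electronic energy above the separated molecules at ωB97M-V/def2-TZVP//B3LYP-D3(BJ)/def2-SVP in the gas phase of the endo ortho path lies 5.9 kcal/mol above that of the endo meta path. The barrier in electronic energy above the separated molecules at ωB97M-V/def2-TZVP//B3LYP-D3(BJ)/def2-SVP in the gas phase of the exo ortho path lies 7.8 kcal/mol above that of the endo meta path. The series shows a range of 7.8 kcal/mol between the lowest and the highest value of the barrier in electronic energy above the separated molecules at ωB97M-V/def2-TZVP//B3LYP-D3(BJ)/def2-SVP in the gas phase in the series.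

How much hangs on the method? The calculation also holds a barrier of 14.2 kcal/mol in electronic energy above the separated molecules at B3LYP-D3(BJ)/def2-SVP in the gas phase on the endo ortho path. Beside it stands a barrier of 15.2 kcal/mol in electronic energy above the separated molecules at B3LYP-D3(BJ)/def2-SVP in the gas phase on the exo ortho path. The meta pairing comes to a barrier of 8.6 kcal/mol in electronic energy above the separated molecules at B3LYP-D3(BJ)/def2-SVP in the gas phase on the exo meta path. Its partner has a barrier of 9.3 kcal/mol in electronic energy above the separated molecules at B3LYP-D3(BJ)/def2-SVP in the gas phase on the endo meta path.

What of the products? Each of the four holds a six-membered ring with one oxygen in it. In rising order of the reaction energy in electronic energy between the separate, relaxed molecules of the two sides at ωB97M-V/def2-TZVP//B3LYP-D3(BJ)/def2-SVP in the gas phase: the endo meta path, -34.3 kcal/mol, and the exo meta path, -33.6 kcal/mol, about the same; the exo ortho path, -31.4 kcal/mol; the endo ortho path, -28.9 kcal/mol.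

Does the reaction energy go along with the barrier here?

Among the four paths, in four of the five pairs that differ in both, the lower barrier in electronic energy above the separated molecules at ωB97M-V/def2-TZVP//B3LYP-D3(BJ)/def2-SVP in the gas phase goes with the lower reaction energy between the separate, relaxed molecules of the two sides, in the other one with the higher.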